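In the reaction `CC[C:3](N)([N:4]=[C:5]=O)[C:2](=O)O>>CC/[C:3](N)=[N:4]\[C:5](=O)[C:2](=O)O`, the carbon C3 of the reactant carries four groups: an ethyl group, an amino group, the carboxylic acid carbon C2 and the nitrogen N4 of an isocyanate group. This step is classed by the bonds that change in it: a carbon-carbon bond forms, a carbon-carbon bond breaks, a carbon-nitrogen single bond becomes a double bond and a carbon-nitrogen double bond becomes a single bond; the other members are steps that start from one molecule, taken from two public data sets and computed anew, that share this pattern. Of a structure only the changing bonds, and which of them have an atom in common, decide on membership; 10 non-hydrogen atoms is the largest member's size.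

The reactant is a single open-chain molecule, and C3 bears no hydrogen. C2 carries a doubly bonded oxygen and a hydroxyl group. N4 stands between C3 and C5, and C5 is the carbon of the isocyanate group, doubly bonded to N4 on one side and to its own oxygen on the other. The reacting atoms are joined in the chain C2, C3, N4, C5, and the two ends of this chain, C2 and C5, are not bonded to each other in the reactant. Between these two end atoms, C2-C5 forms. C2-C3 breaks in the same step. C3-N4 rises to a double bond, and C5-N4 drops to a single bond. At the saddle point the reacting atoms form a ring of four atoms. In the product, the new C2-C5 bond places the carboxylic acid carbon on C5, which now bears its oxygen, N4 and C2. C3 now bears the ethyl group, the amino group and a double bond to N4, an amidine unit whose N4 carries C5.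

B3LYP-D3(BJ)/def2-SVP, gas phase, for energies, geometries and harmonic frequencies alike; in this class one molecule passes through the saddle point, and both barriers count from the minimum at the reactant end of the path. Vibrations keep half a quantum each even at absolute zero: the zero-point energy; its change on the way to the saddle point goes into the barrier. For this step the calculation gives 56.5 kcal/mol in electronic energy and 54.4 kcal/mol with zero-point energy: its correction is -2.1 kcal/mol. 139 of this class's steps give a median correction of -2.6 kcal/mol; their middle four fifths span -3.7 kcal/mol to -1.7 kcal/mol; the step told here lies inside that range. With only the electronic barrier of a further step in hand: take off 2.6 kcal/mol, keep 1.1 kcal/mol as margin; at least four of five counted steps lay inside. Applied here the rule yields 53.9 kcal/mol, the calculation 54.4 kcal/mol; that leaves 0.5 kcal/mol, which is inside the margin.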